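`CC[N:5]=[N+:1]=[N-:4].COC(=O)OC[C:8]#[CH:9]>>CC[n:5]1[n:1][n:4][cH:9][c:8]1COC(=O)OC`

`CC[N:5]=[N+:1]=[N-:4].CC(=O)OCC[C:8]#[CH:9]>>CC[n:5]1[n:1][n:4][cH:9][c:8]1CCOC(C)=O`

As drawn, from left to right, either reaction is a 1,3-dipolar cycloaddition of an azide to an alkyne.

In the methoxycarbonyloxy member and the acetoxymethyl member alike, one partner is ethyl azide, a chain of three nitrogen atoms: N5 carries the ethyl group, N1 stands in the centre with a formal positive charge, and N4 is the terminal atom with a formal negative charge. The other partner in each is a terminal alkyne: C9 carries a hydrogen, and C8 carries a methylene carbon at the start of a side chain. Two bonds form in each reaction, N5-C8 and N4-C9, and no bond is drawn as breaking. N5, N1, N4, C9 and C8 then make up a five-membered ring. The side chain differs in one group, which stands on that methylene carbon, one atom removed from C8 and on neither of the alkyne carbons. In the methoxycarbonyloxy member this group makes the alkyne a carbonate ester; in the acetoxymethyl member it makes the alkyne an acetate ester. Each product is a triazole with the ethyl group on N5, a hydrogen on C9 and the whole side chain on C8.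

A gap is called only where it is larger than 1.0 kcal/mol; both members' barriers are counted from the separated molecules; each structure is the one optimised at B3LYP-D3(BJ)/def2-SVP, whatever the level of its energy; the kind of energy and the medium stay the same throughout: electronic energy, in the gas phase. At M06-2X/def2-TZVP the barrier is 19.4 kcal/mol for the methoxycarbonyloxy member and 22.3 kcal/mol for the acetoxymethyl member, a gap of 2.9 kcal/mol with the methoxycarbonyloxy member as the lower. For the methoxycarbonyloxy member the barrier at ωB97M-V/def2-TZVP is 16.9 kcal/mol, for the acetoxymethyl member it is 19.1 kcal/mol; between the two lies a gap of 2.2 kcal/mol, the methoxycarbonyloxy member being the lower. The methoxycarbonyloxy member's barrier moves by -2.5 kcal/mol from M06-2X/def2-TZVP to ωB97M-V/def2-TZVP, the acetoxymethyl member's by -3.2 kcal/mol; taken as the acetoxymethyl member's barrier less the methoxycarbonyloxy member's, the gap is +2.9 kcal/mol at M06-2X/def2-TZVP and +2.2 kcal/mol at ωB97M-V/def2-TZVP, a move of 0.7 kcal/mol. Among 510 counted pairs that 385 reactions of the class form, a gap moves by 0.1 kcal/mol in the median where a barrier moves by 2.6 kcal/mol (sizes alone), and by 0.3 kcal/mol or less in eight pairs of ten; the order that is called at M06-2X/def2-TZVP, in 275 pairs, stands at ωB97M-V/def2-TZVP in 258, is turned round in none and is too close to call in 17; the count takes in this pair too. When a further pair of the class is taken up, the gap at ωB97M-V/def2-TZVP is estimated as the gap at M06-2X/def2-TZVP, plus or minus 0.3 kcal/mol in eight cases of ten; a single barrier is another matter: its median move, 2.6 kcal/mol, is at least twice the gap's, 0.1 kcal/mol; the 0.3 kcal/mol comes from the spread of the gaps' moves and says nothing of the error of either level. Here the gap moves by 0.7 kcal/mol, which is beyond the allowance of 0.3 kcal/mol; the pair's order holds: the methoxycarbonyloxy member has the lower barrier at M06-2X/def2-TZVP and at ωB97M-V/def2-TZVP.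

How often such an estimate holds was counted on some computed cases of the class; for further cases it may hold less often.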